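Here is our molecule on the board: `s1cc[n:2][c:1]1[NH:6][C:3](=[O:4])[c:8]1[cH:7]c(-c2ccccn2)nc2ccccc12`. We enter at the pyridine ring, cross to the quinoline at the carbon beside its ring nitrogen, pass C7 and reach C8, which carries the carbonyl carbon C3 with O4. From C3 we step to N6, which holds H6 and C1 of a five-membered thiazole ring, where C1 sits between the ring sulfur and N2. We put our marker on C3-N6, the bond that turns. The step is a turn around the carbon-nitrogen bond of an N-aryl amide. At the start H6 stands on the side of O4, and at the end C1 does. Both geometries and energies were produced by OrbMol v2, a neural network potential.

The forecaster read the drawing and placed the thiazole at the start on the far side of the amide, pressed toward the quinoline at C8 and C7, in the less favoured cis-type arrangement. The forecaster therefore ran the motion downhill to the usual form, with C1 beside O4 and H6 pointing away. The end form was credited with relief of the crowding between the ring systems, a nearly flat amide and thiazole with an attractive contact between the ring sulfur and O4, and better arranged dipoles. Contacts between N2 and the quinoline ring hydrogens were allowed to the start form, but were judged too weak to compensate. The quinoline was taken as already turned out of the carbonyl plane by its neighbouring ring hydrogen, donating little to C3. The electron-poor thiazole was seen competing for the electrons on N6 and weakening the partial double bond, and at the saddle point those electrons could still reach the thiazole, which put the barrier below that of an ordinary amide. For the saddle point, the forecaster pictured C3-N6 stretched almost to a single bond.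

Now we read the calculation. Barriers start from the first minimum, as gas-phase electronic energy. The path climbs over a barrier of 13.2 kcal/mol. The path began from a single initial conformer. On the barrier the forecaster gave 12.5 kcal/mol, which is 0.7 kcal/mol too low. Counted from the start, the final form is 4.9 kcal/mol lower. The final form faces a return barrier of 18.1 kcal/mol. The guess for the end minus the start, -6.0 kcal/mol, turned out 1.1 kcal/mol too low. C3-N6 is 1.37 Å at the start, 1.45 Å at the saddle point and 1.37 Å at the end. On the axis at the transition state the forecaster gave 1.43 Å, which is 0.02 Å too short.

We follow the turn itself. The dihedral angle O4-C3-N6-H6 goes from about 0° through 68° in the transition state to about 175°. At the start the dihedral angle O4-C3-N6-C1 is about -175°, at the transition state -62°, at the end about 0°. At the saddle point both groups on N6 lean toward O4, one on each face of the carbonyl plane. The sum of the three bond angles at N6 goes from 360° at the start to about 340° at the saddle point and to 360° at the end. A turn about N6-C1 comes with the motion. At the start the departure from flat about N6-C1 is about 0°, at the transition state about 35°, at the end about 0°. C3-C8 turns as well on the way. The tilt about C3-C8, counted from flat, is about 85° at the start, about 10° at the transition state and about 40° at the end. C3-C8 moves from 1.50 Å at the start to 1.49 Å in the transition state and to 1.50 Å at the end. The potential mimics ωB97M-V with def2-TZVPD. We add one last note to the board. Just one of the two paths over the top was followed.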